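Two bonds have to be made in `C[C:9]#[N+:8][S-:3].C1C[C:6](=[O:1])CCO1>>C[C:9]1=[N:8][S:3][O:1][C:6]12CCOCC2`: C9-C6 and S3-O1. C6-O1 drops to a single bond. C9-N8, drawn triple on the left, is drawn double on the right. The left partner is a three-atom chain C9, N8, S3, with a methyl group on C9, a formal positive charge on N8 and a formal negative charge on S3. The right partner offers the two-atom unit C6, O1, the carbonyl group of a six-membered ring that holds a second oxygen atom opposite C6. The chain ends meet the carbonyl ends: C9 bonds to C6, S3 bonds to O1.

The product holds a new ring of five atoms, and that ring shares one carbon with the old six-membered ring.

As drawn, from left to right, this step is a 1,3-dipolar cycloaddition of a nitrile sulfide to a carbonyl group.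

This way round is one of two ways in which these two partners could add; calculation alone does not settle which way such partners take in an experiment.

How high is the saddle point between these two ends? The answer needs a convention: unless the sentence names something else, read every energy as electronic energy at ωB97M-V/def2-TZVP on geometries from B3LYP-D3(BJ)/def2-SVP in the gas phase and every barrier as measured from the separated molecules. The climb comes out as a barrier of 22.0 kcal/mol at ωB97M-V/def2-TZVP//B3LYP-D3(BJ)/def2-SVP in the gas phase, in electronic energy, above the separated molecules.

Does that figure stay put when the kind of energy is a different one? The zero-point term is the next thing to bring in. It leaves the step with a barrier of 23.1 kcal/mol at ωB97M-V/def2-TZVP//B3LYP-D3(BJ)/def2-SVP in the gas phase, in electronic energy with zero-point energy, above the separated molecules. The thermal terms of the enthalpy come next. They give a barrier of 22.4 kcal/mol at ωB97M-V/def2-TZVP//B3LYP-D3(BJ)/def2-SVP in the gas phase, in enthalpy, above the separated molecules.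

The free energy of activation is the difference in Gibbs free energy between the transition state and the starting point of the count, the quantity that enters the rate of a step in transition-state theory. The step now faces a barrier of 35.4 kcal/mol at ωB97M-V/def2-TZVP//B3LYP-D3(BJ)/def2-SVP in the gas phase, in free energy (harmonic, 1 atm), above the separated molecules.

Two further choices remain inside free energy: the treatment of the low modes and the standard state. The low-mode treatment gives a barrier of 35.8 kcal/mol at ωB97M-V/def2-TZVP//B3LYP-D3(BJ)/def2-SVP in the gas phase, in free energy (low modes after Grimme, 1 atm), above the separated molecules. The other standard state gives a barrier of 33.5 kcal/mol at ωB97M-V/def2-TZVP//B3LYP-D3(BJ)/def2-SVP in the gas phase, in free energy (harmonic, 1 M), above the separated molecules. Both choices at once give a barrier of 33.9 kcal/mol at ωB97M-V/def2-TZVP//B3LYP-D3(BJ)/def2-SVP in the gas phase, in free energy (low modes after Grimme, 1 M), above the separated molecules.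

From where is the climb counted? All the figures up to here start from the two molecules apart. The partners can also meet in a complex, a minimum at the reactant end of the path, and that minimum is a zero of its own. The step then faces a barrier of 30.0 kcal/mol at ωB97M-V/def2-TZVP//B3LYP-D3(BJ)/def2-SVP in the gas phase, in electronic energy, above the complex of the two partners. The free-energy counterpart is a barrier of 33.0 kcal/mol at ωB97M-V/def2-TZVP//B3LYP-D3(BJ)/def2-SVP in the gas phase, in free energy (harmonic, 1 atm), above the complex of the two partners.

How far apart do the two zeros lie? Counted from the complex of the two partners the barrier in electronic energy at B3LYP-D3(BJ)/def2-SVP in the gas phase is 10.9 kcal/mol higher than counted from the separated molecules. One caution: in a basis of this size each partner borrows the other's basis functions once the two are close, which lowers the complex and the transition state by a few kcal/mol against the separated molecules (basis-set superposition).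

Where does the step lead? The path has a reaction energy of -16.5 kcal/mol at ωB97M-V/def2-TZVP//B3LYP-D3(BJ)/def2-SVP in the gas phase, in electronic energy, between the minima at the two ends of the path. The step has a reaction energy of -3.2 kcal/mol at B3LYP-D3(BJ)/def2-SVP in the gas phase, in electronic energy, between the minima at the two ends of the path.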